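A: Read the reactant `C=[C:6](N)[O:2][N:1]=[CH2:3]` as drawn. C6 carries an amino group and a terminal methylene group, and it is bonded to O2. O2 is bonded to N1, and N1 holds a double bond to the methylene carbon C3.

B: And the product?

A: In `C=[C:6](N)[N+:1]([O-:2])=[CH2:3]` the same carbon sits on nitrogen. C6-N1 forms and C6-O2 breaks. N1 is drawn with a positive formal charge and O2 with a negative one, while the nitrogen-oxygen bond is kept.

B: Both changes involve C6, and O2 and N1 are neighbours. What ring does that make at the saddle point?

A: A ring of three atoms, made of C6, O2 and N1.

B: What would someone anticipate who has only these drawings?

A: The forecaster reasoned that a carbon shift through such a tight ring should be costly. It thought that the amino group and the methylene group would spread positive charge building up on C6, and that the departing oxygen would share negative charge with nitrogen, but this was partly mistaken: only the amino group can spread that positive charge by π conjugation, and resonance shares the oxygen's charge with C3, not with nitrogen. The forecaster pictured a saddle point with ion-pair character, and it expected this to bring the barrier down from what an unassisted shift would demand.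

B: And for the geometry?

A: The forecaster argued that a stabilised cationic carbon should let oxygen depart further than nitrogen has approached. It expected a stretched breaking bond, and it guessed that the forming bond would be the longer of the two.

B: How long are the two bonds at the saddle point, then?

A: The optimised geometry has 1.79 Å for C6-N1 and 1.84 Å for C6-O2 at the transition state.

B: How do the guessed distances stand against that?

A: For the forming bond, the forecast of 2.05 Å for C6-N1 came out 0.26 Å too long. For the breaking bond, the forecast of 1.95 Å for C6-O2 came out 0.11 Å too long, which counts as a hit.

B: Lengths of different bond types are awkward to compare. Is there a share of change for each?

A: Yes, with one convention to state: the bond orders are of Wiberg's kind, in the IAO basis and the charges are IAO charges, at B3LYP-D3(BJ)/def2-SVP on the data set's geometries. On how far each has come: C6-N1 stands at 48% of its change in bond order at the transition state, and C6-O2 stands at 67% of its change in bond order.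

B: Which gives what verdict on the two bonds?

A: On which bond is further along: the blind forecast that C6-O2 would be further along than C6-N1 at the transition state holds: at the transition state, C6-O2 is further along than C6-N1.

B: Where does the saddle point lie between the two sides?

A: The calculation says that on average the two forming and breaking bonds stand at 57% of their change in bond order at the transition state, and the saddle point is central.

B: The ion-pair idea can be asked of the charges. What do C6 and O2 carry?

A: The analysis puts 0.32 e on C6 at the transition state and -0.45 e on O2.

B: Now the energies. What is the convention?

A: For the energies, what follows is electronic energy at B3LYP-D3/TZVP in the gas phase wherever nothing else is named, with each barrier counted from the reactant as the data set optimised it on its own. The energies are the RGD1 data set's own, at B3LYP-D3/TZVP; the set assigned the saddle point to this reaction with a trained classifier and reports no path followed from it at a DFT level; bond orders and charges are ours, at B3LYP-D3(BJ)/def2-SVP on the data set's geometries.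

B: How high is the climb?

A: The calculation gives a barrier of 59.0 kcal/mol in electronic energy at B3LYP-D3/TZVP in the gas phase (above the reactant as the data set optimised it on its own).

B: And the guess?

A: On the height, the blind forecast of 32.0 kcal/mol for the barrier in electronic energy at B3LYP-D3/TZVP in the gas phase (above the reactant as the data set optimised it on its own) came out 27.0 kcal/mol too low.

B: How do the two sides compare?

A: The calculation gives a reaction energy of 4.5 kcal/mol in electronic energy at B3LYP-D3/TZVP in the gas phase (between the molecules of the two sides, each as the data set optimised it on its own).

B: What does the back reaction face?

A: For the way back the calculation gives a reverse barrier of 54.5 kcal/mol in electronic energy at B3LYP-D3/TZVP in the gas phase (above the product as the data set optimised it on its own).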